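Let us put the two structures side by side, `C/[C:9](N)=[C:6](\O)[C:3]([CH:8]=O)=[CH2:7]` on the left and `C[C:9](N)([CH:8]=O)[C:6](O)=[C:3]=[CH2:7]` on the right, and begin where the forecaster began. On seeing them the forecaster thought of an intramolecular shift of the formyl group along a chain of three carbons. What anyone can read off the drawing is this. The formyl carbon C8 sits on C3 in the reactant and on C9 in the product. C3-C8 breaks and C9-C8 forms. C6-C9 drops to a single bond, and C6-C3 rises to a double bond. C3 keeps its methylene partner C7, and the product has an allene unit running through C6, C3 and C7. The amino group and a methyl group stand on C9, the hydroxyl group on C6.

Now the forecaster's reasoning toward a barrier. The forecaster reasoned that thermal shifts of a carbon group over such a chain should be intrinsically difficult. It thought that a migrating acyl carbon should fare somewhat better than a plain alkyl group, since its carbonyl system could interact with both ends of the chain. The forecaster argued that the amino group and the hydroxyl group would help by pushing electron density toward the migrating carbon. The forecaster also judged that the product would give up the conjugation with the aldehyde, so that the product should lie above the reactant.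

For the geometry, the forecaster pictured the formyl carbon bridging the span from C3 to C9 roughly symmetrically. It reasoned that the forming bond should be somewhat longer than the breaking one, since C9 would become a fully substituted carbon. As to the place of the saddle point along the path, the forecaster concluded that it would be central.

So much for reading from the drawing; we turn to the optimised saddle point. Four of the labelled atoms, C3, C6, C9 and C8, make a ring there, and C7 stands outside it. We take the new bond to begin with: the computed structure has C9-C8 at 1.76 Å at the transition state, on its way to C9-C8 at 1.53 Å at the product end of the path. On this distance, the blind forecast of 2.15 Å for C9-C8 at the transition state is 0.39 Å longer than the calculated value. Then comes the bond that the formyl carbon gives up. It starts as C3-C8 at 1.49 Å at the reactant end of the path, and the saddle point shows C3-C8 at 1.78 Å at the transition state. The forecast of 2.05 Å for C3-C8 is 0.27 Å longer than the calculated value.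

How far has each bond come in electronic terms? A word on the measure: by bond order is meant the Wiberg bond order in the IAO basis, by charge the IAO charge, at B3LYP-D3(BJ)/def2-SVP. In these terms C9-C8 stands at 70% of its change in bond order at the transition state, and C3-C8 stands at 43% of its change in bond order. For the pair as a whole, the two forming and breaking bonds have made 56% of their change in bond order on average. Where that places the saddle point on the path: the blind forecast that the transition state would be central holds: the transition state is central.

What remains is the height of the climb, and for that we need a convention: barriers are counted from the minimum at the reactant end of the path; unless something else is named they are given in electronic energy, in the gas phase, at ωB97M-V/def2-TZVP//B3LYP-D3(BJ)/def2-SVP. Between reactant and product the calculation finds a 14.5 kcal/mol reaction energy in electronic energy between the minima at the two ends of the path at ωB97M-V/def2-TZVP//B3LYP-D3(BJ)/def2-SVP in the gas phase. For the migration itself we write on the board a barrier in electronic energy above the minimum at the reactant end of the path at ωB97M-V/def2-TZVP//B3LYP-D3(BJ)/def2-SVP in the gas phase that comes to 67.4 kcal/mol. Set against this number, the blind forecast of 42.0 kcal/mol for the barrier in electronic energy above the minimum at the reactant end of the path at ωB97M-V/def2-TZVP//B3LYP-D3(BJ)/def2-SVP in the gas phase lies 25.4 kcal/mol under the calculated value.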